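Groups on or next to the reacting atoms, read straight off the drawing: `[CH:8]#[N+:7][CH2-:3].COC(C[C:4]#[CH:5])OC>>COC(C[C:4]1=[CH:5][CH:8]=[N:7][CH2:3]1)OC`. As drawn, from left to right, this step is a 1,3-dipolar cycloaddition of a nitrile ylide to an alkyne.

The ylide is a three-atom chain with plain carbon ends. C8 carries one hydrogen, C3 carries two, and neither bears any other group. N7 sits in the middle, with a triple bond to C8 and a single bond to C3. The formal charges as drawn are plus on N7 and minus on C3.

The alkyne is terminal. C5 carries one hydrogen. C4 carries the only substituent in the step: a methylene group joined to a carbon that bears two methoxy groups and one hydrogen. Neither C4 nor C5 bears an oxygen directly.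

Two bonds form. C8-C5 joins the one-hydrogen end of the ylide to the one-hydrogen end of the alkyne. C3-C4 joins the methylene end of the ylide to the substituted alkyne carbon. C5-C4, a triple bond in the alkyne, is drawn as a double bond in the product. The side chain with its methoxy groups stands unchanged on both sides of the arrow.

New in the product is a five-membered ring of C3, C4, C5, C8 and N7, with one carbon-carbon double bond and one carbon-nitrogen double bond. N7 now bears no formal charge, and C3 is a ring methylene. C4 bears the side chain, while C5 and C8 each keep their one hydrogen.

The geometries come from B3LYP-D3(BJ)/def2-SVP; the barriers, electronic energies in the gas phase, count from the separated molecules. +1.4 kcal/mol: by so much this step's barrier moves from B3LYP-D3(BJ)/def2-SVP, 7.4 kcal/mol, to B3LYP-D3(BJ)/def2-TZVP, 8.8 kcal/mol. Among the 50 steps of its class computed alike the median move is +1.6 kcal/mol; between +1.3 kcal/mol and +2.2 kcal/mol lie eight of ten: this step lies inside that span. What to allow for on a next step of this class computed alike: 0.6 kcal/mol around the barrier at B3LYP-D3(BJ)/def2-SVP with the class's median added, as in eight of ten or more of these steps. For this step too the sum came within the allowance: 9.0 kcal/mol, 0.2 kcal/mol from its barrier at B3LYP-D3(BJ)/def2-TZVP; with nothing added the two barriers lie 1.4 kcal/mol apart; this step is one of the 50 steps counted.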